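The ring in which the bonds change counts six atoms at the saddle point of the step `C[CH:7]=[CH2:2].O=C[CH2:9][CH3:8]>>O=C[CH:9]=[CH2:8].C[CH2:7][CH3:2]`. A class here gathers steps in which the same bonds change; in this step two carbon-hydrogen bonds form, two carbon-hydrogen bonds break, a carbon-carbon single bond becomes a double bond and a carbon-carbon double bond becomes a single bond; its fellow members are steps that start from two molecules, from a public data set, recomputed here. In the steps of one class the same bonds change and the same ones share an atom; the members have at most 10 non-hydrogen atoms. One partner is propene, `[CH2:2]=[CH:7]C`, an alkene whose double bond joins C7 and C2. C7 bears a methyl group and one hydrogen atom; C2 is a methylene end with two hydrogen atoms. The other partner is propanal, `[CH3:8][CH2:9]C=O`, a three-carbon aldehyde. Its C9 is bonded to the aldehyde carbon and carries two hydrogen atoms, H9 among them; its C8 is the methyl carbon, with H8 as one of three hydrogen atoms. H9 is lost from C9 as H9-C9 breaks, and C7-H9 forms at the alkene carbon that bears the methyl group. H8 is lost from C8 as H8-C8 breaks, and C2-H8 forms at the methylene end. C9-C8 rises to a double bond, and C7-C2 drops to a single bond. The new double bond of propenal, `[CH2:8]=[CH:9]C=O`, has the aldehyde group and one hydrogen atom on C9 and two hydrogen atoms on C8; in propane, `C[CH2:7][CH3:2]`, C7 bears a methyl group and two hydrogen atoms, and C2 bears three hydrogen atoms. B3LYP-D3(BJ)/def2-SVP for energies, geometries and harmonic frequencies alike, ideal gases at 298.15 K and 1 atm each; in this class two molecules meet at the saddle point, and barriers count from the separated molecules. Zero-point energy, thermal enthalpy and entropy all change on the way up; the first two changes, and minus the temperature times the third, make the electronic barrier a free energy of activation. The electronic barrier of this step, 36.9 kcal/mol, becomes 47.1 kcal/mol in free energy: the correction amounts to +10.2 kcal/mol. Two molecules become one unit at the saddle point, so free motion turns into vibration: the entropy term alone comes to +13.3 kcal/mol. 74 steps counted for the class: a median correction of +8.1 kcal/mol, four in five between +7.2 kcal/mol and +9.0 kcal/mol; this step's correction lies over that range. An estimate for a further step of the class: its electronic barrier and 8.1 kcal/mol on top, give or take 0.9 kcal/mol; at least four counted steps in five bear that out. Here: 36.9 kcal/mol plus 8.1 kcal/mol makes 45.0 kcal/mol, against 47.1 kcal/mol computed: 2.1 kcal/mol apart, outside the margin. With the geometries unchanged, a better level, ωB97M-V/def2-TZVP, gives this step an electronic barrier of 47.1 kcal/mol.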